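What barrier and what transition state belong to the step `C[CH:7]=[C:1](O)[OH:3].O=[C:6]=[O:8]>>C[CH:7]([C:6](=O)[OH:8])[C:1](O)=[O:3]`? The forecaster had the drawn structures, the bonds that change and this question in front of it, and it had no number of any calculation, neither an energy nor a length nor a charge. Partner A is `C[CH:7]=[C:1](O)[OH:3]`, which bears C1, O3, C7 and H3, and partner B is `O=[C:6]=[O:8]`, which bears C6 and O8. In the drawing, C7 carries a methyl group and a hydrogen and is double-bonded to C1, and C1 carries two hydroxyl groups, one of which holds the O3-H3 bond. In partner B the carbon C6 is bonded to O8 and to a second oxygen, with a double bond to each. Two bonds form, C7-C6 and O8-H3, and one breaks, O3-H3. In the same step C7-C1 drops to a single bond, C1-O3 rises to a double bond and C6-O8 drops to a single bond. The atoms C7, C6, O8, H3, O3 and C1 make up a ring of six atoms at the transition state. The product is drawn with C7 bearing the methyl group, a hydrogen and two carboxylic acid groups.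

From the structures one would expect C7 to act as the nucleophile. The forecaster reasoned that the two hydroxyl groups on C1 would push density into the double bond. C7 should then attack C6 while H3 passes from O3 to O8. The forecaster judged partner B a poor electrophile and expected its bending to cost energy. Localising charge on O8 should cost energy too. The transfer of H3 should ease that charge, and the methyl group on C7 should add some nucleophilicity. The forecaster thought that the two hydroxyl groups would also keep partner A less eager to react. The forecaster reasoned from these opposing effects to a figure for the barrier. For the geometry, the forecaster pictured partner B bending only in part at the saddle point. The C7-C6 bond should therefore be partly formed at that point. The forecaster assumed that the proton transfer would trail the carbon-carbon bond in a cyclic step of this kind. O3-H3 should then be stretched only in part, and H3 should stay closer to O3 than to O8. The forecaster concluded that the transition state would be central.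

The calculation locates a saddle point with a single imaginary frequency of 403i cm-1, and the path has a single stage. Barriers are counted from the separated molecules; unless something else is named they are given in electronic energy, in the gas phase, at ωB97M-V/def2-TZVP//B3LYP-D3(BJ)/def2-SVP. As for the height of the step, the barrier in electronic energy above the separated molecules in the gas phase, always with the saddle point and the minima on both sides as optimised at B3LYP-D3(BJ)/def2-SVP, comes to 8.5 kcal/mol at B3LYP-D3(BJ)/def2-SVP, 16.0 kcal/mol at M06-2X/def2-TZVP and 15.2 kcal/mol at ωB97M-V/def2-TZVP. The blind forecast of 28.0 kcal/mol for the barrier in electronic energy above the separated molecules at ωB97M-V/def2-TZVP//B3LYP-D3(BJ)/def2-SVP in the gas phase came out 12.8 kcal/mol too high.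

Distorting the two partners carries a price: the electronic distortion energy of partner A at B3LYP-D3(BJ)/def2-SVP in the gas phase, 18.1 kcal/mol, is smaller than that of partner B, 25.0 kcal/mol. The opposing term is an electronic interaction energy of -34.7 kcal/mol between the two distorted partners at the transition state at B3LYP-D3(BJ)/def2-SVP in the gas phase. Across the frontier orbitals of the pair, the gap from the HOMO of partner B to the LUMO of partner A at B3LYP-D3(BJ)/def2-SVP, 11.1 eV, is larger than the gap from the HOMO of partner A to the LUMO of partner B at B3LYP-D3(BJ)/def2-SVP, 6.4 eV.

Now the new carbon-carbon bond. The optimised structure has C7-C6 at 1.97 Å at the transition state, against C7-C6 at 1.54 Å at the product end of the path. The blind forecast of 2.05 Å for C7-C6 at the transition state came out 0.08 Å too long, which counts as a hit. The bond that breaks is the next to look at, with O3-H3 at 0.97 Å at the reactant end of the path and O3-H3 at 1.02 Å at the transition state. On this stretch, the forecast of 1.20 Å for O3-H3 came out 0.18 Å too long. The bond that receives the hydrogen has O8-H3 at 1.57 Å, against O8-H3 at 0.99 Å at the product end of the path.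

To follow the electrons, note that by bond order is meant the Wiberg bond order in the IAO basis, by charge the IAO charge, at B3LYP-D3(BJ)/def2-SVP. Charge passes between the molecules: partner A has given up 0.31 e of charge at the transition state, and partner B has taken up 0.31 e of charge at the transition state. Within partner B, the oxygen goes from -0.35 e on O8 at the reactant end of the path to -0.47 e on O8 at the transition state. The carbon of that partner goes from 0.68 e on C6 at the reactant end of the path to 0.57 e on C6 at the transition state.

The three bonds that form or break stand at a C7-C6 bond order of 0.44, an O8-H3 bond order of 0.18 and an O3-H3 bond order of 0.66. The three bonds whose order alone shifts have a C7-C1 bond order of 1.30, a C1-O3 bond order of 1.25 and a C6-O8 bond order of 1.58. Along the path C7-C6 changes before O8-H3, and along the path O8-H3 and O3-H3 change together. C7-C6 makes up 63% of the stretching of the three forming and breaking bonds in the imaginary mode, and O8-H3 makes up 33% of the stretching of the three forming and breaking bonds in the imaginary mode. Bond by bond, C7-C6 has covered 47% of the way to its product bond order at the transition state; O8-H3 has covered 22% of the way to its product bond order; and O3-H3 has covered 23% of the way to its product bond order. The three forming and breaking bonds have made 31% of their change in bond order on average. The blind forecast that the transition state would be central does not hold: this is an early transition state.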